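Start with the drawn structure, `O=[C:5]([O:2][CH2:4][C:7]#[N:1])[NH2:9]`. The methylene carbon C4 sits between two groups: on one side the cyano group, C7 joined to N1 by a triple bond, on the other the oxygen O2 of a carbamate. That oxygen is bonded to the carbonyl carbon C5, and C5 carries the amino group N9. The products are `[N:1]1=[C:7]([NH2:9])[CH2:4]1` and `O=[C:5]=[O:2]`. The first of them is a ring of three atoms, N1, C7 and C4, with the amino group now on C7.

Reading one side against the other gives the list of changes. N9-C7 forms and C4-N1 forms. C4-O2 breaks and C5-N9 breaks. C7-N1 drops to a double bond, and C5-O2 rises to a double bond as carbon dioxide leaves. The amino group therefore moves from the carbonyl carbon to the nitrile carbon, while the nitrile nitrogen takes the place of O2 on C4. At the saddle point the reacting atoms form a ring of six atoms: N1, C7, N9, C5, O2 and C4.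

For somebody planning to use such a fragmentation, the open questions are plain ones. How high is the barrier for so many bond changes in a single step? And how far does the number depend on the level that is asked, when the structures are kept as they were optimised?

A word on conventions comes before any energy: barriers are counted from the minimum at the reactant end of the path; unless something else is named they are given in electronic energy, in the gas phase, at B3LYP-D3(BJ)/def2-SVP.

For the climb from the cyanomethyl carbamate to the saddle point, keeping the structures of the saddle point and of the minima on both sides as B3LYP-D3(BJ)/def2-SVP gave them, the barrier in electronic energy above the minimum at the reactant end of the path in the gas phase is 72.2 kcal/mol at B3LYP-D3(BJ)/def2-SVP, 73.1 kcal/mol at B3LYP/def2-SVP and 78.8 kcal/mol at ωB97M-V/def2-TZVP.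

Next come the energies of the two ends of the path. On the geometry's own level the step shows a 14.5 kcal/mol reaction energy in electronic energy between the minima at the two ends of the path at B3LYP-D3(BJ)/def2-SVP in the gas phase. The single points on those structures then yield a 13.5 kcal/mol reaction energy in electronic energy between the minima at the two ends of the path at B3LYP/def2-SVP//B3LYP-D3(BJ)/def2-SVP in the gas phase. The remaining level returns a 15.5 kcal/mol reaction energy in electronic energy between the minima at the two ends of the path at ωB97M-V/def2-TZVP//B3LYP-D3(BJ)/def2-SVP in the gas phase.

Now the shifts of the barrier, in the same order of levels. In electronic energy in the gas phase, the change from B3LYP-D3(BJ)/def2-SVP to B3LYP/def2-SVP//B3LYP-D3(BJ)/def2-SVP moves the barrier, counted from the minimum at the reactant end of the path, by 0.9 kcal/mol, which counts as about the same. In electronic energy in the gas phase, the change from B3LYP-D3(BJ)/def2-SVP to ωB97M-V/def2-TZVP//B3LYP-D3(BJ)/def2-SVP raises the barrier, counted from the minimum at the reactant end of the path, by 6.6 kcal/mol.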